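I start where the forecaster started, with the ring. The forecaster thought first of a five-membered cyclic acetal being taken apart in one motion. I write the starting material as `C[C@@H:9]1[O:2]C[C@H:8](C)[O:6]1` and the product as `C[CH-:9][O+:6]=[C:8](C)C[OH:2]`. I read the drawing before anything else.

C9 sits between two oxygens, O2 and O6. C8 is bonded to O6 and carries H8 and a methyl group. C9 carries a methyl group as well. Three bonds must change. O2-C9 breaks. C8-H8 breaks. O2-H8 forms. I count the reacting atoms: H8, C8, O6, C9, O2. That makes a ring of five atoms at the transition state. In the product as drawn, O6 bears a positive formal charge and is doubly bonded to C8. C9 bears a negative formal charge. O2 ends as a hydroxyl oxygen on an open chain.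

Now the forecaster's reasoning. The forecaster reasoned that a product with separated charges would be costly to make with nothing around it to help. It thought the methyl group on C9 would do little for a carbanion, and it expected the new alcohol to give little back. The forecaster judged that the starting ring was comfortable and that its carbon-oxygen bonds were strong. The forecaster concluded that the barrier should be the cost of the product plus a penalty for the compact geometry of the hydrogen transfer. From that cost it inferred that the transition state should look like the product. C8-H8 was expected to be stretched but still within reach of its carbon. O2-H8 was expected to stand only somewhat beyond a normal hydroxyl length.

I commit to that picture and go to the calculation. Geometry comes first. I need the starting length of the carbon-hydrogen bond, and the calculation gives C8-H8 at 1.11 Å at the reactant end of the path. At the saddle point it gives lengths of 1.07 Å for O2-H8 and 1.60 Å for O2-C9 and 1.84 Å for C8-H8 at the transition state. For reference, the finished hydroxyl shows O2-H8 at 0.97 Å at the product end of the path. The saddle point has a single imaginary frequency of 650i cm-1. I ask which stretch carries that motion: of the stretching of the three forming and breaking bonds in the imaginary mode, C8-H8 makes up 83%.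

Next I want to know how far each bond has gone. One convention is needed: by bond order is meant the Wiberg bond order in the IAO basis, by charge the IAO charge, at B3LYP-D3(BJ)/def2-SVP. For the hydrogen leaving carbon, C8-H8 stands at 74% of its change in bond order at the transition state. For the hydrogen arriving at oxygen, O2-H8 stands at 68% of its change in bond order. For the ring bond, O2-C9 stands at 24% of its change in bond order. I check the sequence of the ring opening against the transfer: along the path O2-C9 lags behind C8-H8, and along the path O2-C9 lags behind O2-H8. As for the two bonds to the hydrogen, along the path C8-H8 and O2-H8 change together. On the whole course, the path runs in one stage. Averaged, the three forming and breaking bonds have made 55% of their change in bond order on average at the transition state.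

I look at the charges too. On the migrating hydrogen the calculation gives 0.10 e on H8 at the reactant end of the path and 0.30 e on H8 at the transition state. On the carbon it leaves it gives 0.09 e on C8 at the reactant end of the path and -0.18 e on C8 at the transition state.

Now the energies. One more convention: energies are given in electronic energy at ωB97M-V/def2-TZVP//B3LYP-D3(BJ)/def2-SVP in the gas phase, unless something else is named, and a barrier is counted from the minimum at the reactant end of the path. For the whole step the calculation gives a reaction energy of 71.9 kcal/mol in electronic energy between the minima at the two ends of the path at ωB97M-V/def2-TZVP//B3LYP-D3(BJ)/def2-SVP in the gas phase. For the climb it gives a barrier of 93.6 kcal/mol in electronic energy above the minimum at the reactant end of the path at ωB97M-V/def2-TZVP//B3LYP-D3(BJ)/def2-SVP in the gas phase.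

I go through the guesses one at a time. On the height: the blind forecast of 68.0 kcal/mol for the barrier in electronic energy above the minimum at the reactant end of the path at ωB97M-V/def2-TZVP//B3LYP-D3(BJ)/def2-SVP in the gas phase came out 25.6 kcal/mol too low. On the new bond to oxygen: the blind forecast of 1.10 Å for O2-H8 at the transition state came out 0.03 Å too long, which counts as a hit. On the bond that lets the hydrogen go: the forecast of 1.48 Å for C8-H8 came out 0.36 Å too short. On the place of the saddle point along the path: the blind forecast that the transition state would be late does not hold: the transition state is central.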